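`CC[C@@:3]1(C2CC2)[CH2:7][C:6](=O)[O:9]1>>CC[C:3](C1CC1)=[CH2:7].O=[C:6]=[O:9]`

`CC[C@@:3]1(C2OCCO2)[CH2:7][C:6](=O)[O:9]1>>CC[C:3](C1OCCO1)=[CH2:7].O=[C:6]=[O:9]`

The two reactions drawn here belong to one class: read from left to right, each is a loss of carbon dioxide from a beta-lactone ([2+2] cycloreversion to an alkene).

One group separates the two structures: the substituent on C3, a cyclopropyl group in the cyclopropyl member and a 1,3-dioxolan-2-yl group in the 1,3-dioxolan-2-yl member. The cyclopropyl group is a three-membered carbon ring, joined through one of its carbons. The 1,3-dioxolan-2-yl group is a five-membered ring with two oxygen atoms, joined through the carbon that lies between them. Each reactant contains a four-membered lactone ring. Its atoms run from C3 through C7, C6 and O9 back to C3: C7 is a methylene carbon, C6 the carbonyl carbon and O9 the ring oxygen. C3 also carries an ethyl group. In both members two bonds break, C7-C6 and C3-O9, and no new pair of atoms is joined. C7-C3 rises to a double bond, and O9-C6 rises to a double bond. The changed group sits directly on C3, an atom that loses its bond to O9. The products are carbon dioxide, built from C6, O9 and the carbonyl oxygen, and an alkene with a terminal methylene at C7.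

A gap is called only where it is larger than 1.0 kcal/mol; a barrier means, for both members, the height above the reactant at its lowest located minimum; both kinds of energy are computed on one set of geometries, optimised at B3LYP-D3(BJ)/def2-SVP, with the harmonic frequencies from there; the numbers compared are barriers at B3LYP-D3(BJ)/def2-SVP in the gas phase; 298.15 K and 1 atm, ideal gas, are the conditions of the free energies.

In electronic energy the calculation gives 31.4 kcal/mol for the cyclopropyl member and 35.1 kcal/mol for the 1,3-dioxolan-2-yl member: the cyclopropyl member has the lower barrier, by 3.7 kcal/mol.

The cyclopropyl member comes to a barrier of 28.1 kcal/mol in free energy, the 1,3-dioxolan-2-yl member to one of 32.1 kcal/mol, a gap of 4.0 kcal/mol with the cyclopropyl member as the lower.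

The barriers move by -3.3 kcal/mol for the cyclopropyl member and by -3.0 kcal/mol for the 1,3-dioxolan-2-yl member between electronic energy and free energy; with its sign, as the 1,3-dioxolan-2-yl member's barrier less the cyclopropyl member's, the gap reads +3.7 kcal/mol and then +4.0 kcal/mol: a move of 0.3 kcal/mol.

Across 196 counted pairs of 106 reactions in this class, by size, the median move is 3.1 kcal/mol for a barrier and 0.3 kcal/mol for a gap, and eight gaps of ten move by 0.7 kcal/mol or less; 151 of the pairs have a gap that is called in electronic energy: in free energy the order is kept in 142 of these, turned round in none and too close to call in 9; this pair is one of those counted.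

With a further pair of the class in view, take the gap in electronic energy as the estimate of the gap in free energy, usually to within 0.7 kcal/mol; the barriers themselves move at least twice as far: 3.1 kcal/mol in the median against 0.3 kcal/mol; what is counted is what the change of the kind of energy does to a pair's gap, not the error of the harmonic treatment.

With 0.3 kcal/mol, the move of this pair's gap lies within the allowance of 0.7 kcal/mol; the pair's order holds: the cyclopropyl member has the lower barrier in electronic energy and in free energy.

How often such an estimate holds was counted on some computed cases of the class; for further cases it may hold less often.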